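Let us put the reactant on the board, `[H]/[N:8]=[N:1]/C(C)[CH:6]([NH2:2])[CH3:5]`, and read what sits where. N1 and N8 make up the azo group, with N8 at the open end carrying a hydrogen. N1 hangs on a carbon that bears a methyl group, and that carbon is joined to C6. C6 in turn carries the amino nitrogen N2, with H2 on it, and the methyl carbon C5. The product is `[H]/[N:2]=[CH:6]/C(C)[N:1]([NH2:8])[CH3:5]`. Reading one drawing against the other, two bonds form and two break. The methyl carbon is passed across: C6-C5 breaks and C5-N1 forms. The hydrogen is passed across as well: N2-H2 breaks and N8-H2 forms. C6-N2 rises to a double bond, and N1-N8 drops to a single bond. The reacting atoms at the transition state form a ring of six.

What would one say from the drawings alone? The forecaster reasoned that the hydrogen transfer should be the easy part, since a cyclic arrangement would bring H2 comfortably between its two nitrogens. It reasoned that N8, once it had taken up the hydrogen, would leave N1 hungry for the methyl group, and that N2 would push its lone pair toward C6 and expel C5. So the hydrogen motion was expected to come ahead of the methyl migration, with a single transition state but a path in two recognisable stages. The forecaster thought that N2-H2 would change before N8-H2. The forecaster judged that alkyl groups should migrate poorly compared with hydrogen, so the methyl transfer would be the costly event and would place the transition state late. A high barrier was expected on the same reasoning.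

Now we walk the path. Two conventions before anything else: by bond order is meant the Wiberg bond order in the IAO basis, and unless something else is named, an energy here is an electronic energy at B3LYP-D3(BJ)/def2-SVP in the gas phase, and a barrier is counted from the minimum at the reactant end of the path.

We start at the top of the climb and look at all four bonds there, the two around the methyl carbon and the two around the hydrogen: at 47% of the stretch of the path in which the bonds change the electronic energy at B3LYP-D3(BJ)/def2-SVP in the gas phase is 64.7 kcal/mol above the minimum at the reactant end of the path, with N8-H2 at 1.81 Å (bond order 0.14), C5-N1 at 2.06 Å (0.48), N2-H2 at 1.06 Å (0.77), C6-C5 at 2.43 Å (0.28). Here we have the saddle point itself, and the transition state comes at 47% of the stretch of the path in which the bonds change. On its position: the blind forecast that the transition state would be late does not hold: judged by how far the bond changes have come, the transition state is early.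

How high is that top? From the path itself we get a barrier in electronic energy above the minimum at the reactant end of the path at B3LYP-D3(BJ)/def2-SVP in the gas phase that comes to 64.7 kcal/mol. A single-point energy on the same geometry yields a barrier in electronic energy above the minimum at the reactant end of the path at ωB97M-V/def2-TZVP//B3LYP-D3(BJ)/def2-SVP in the gas phase that comes to 75.9 kcal/mol. As for the height, the blind forecast of 55.0 kcal/mol for the barrier in electronic energy above the minimum at the reactant end of the path at B3LYP-D3(BJ)/def2-SVP in the gas phase was 9.7 kcal/mol too low.

Next, which of the two motions goes ahead, methyl or hydrogen? For the carbon-carbon bond against the departing hydrogen, along the path N2-H2 lags behind C6-C5. On the forming side, along the path N8-H2 lags behind C5-N1. So the blind forecast that the hydrogen motion would come ahead of the methyl migration does not hold. The two bonds of the hydrogen can be located one by one: N2-H2 reaches half of its change at 84% of the stretch of the path in which the bonds change, and N8-H2 reaches half of its change at 84% of that stretch. The blind forecast that N2-H2 would change before N8-H2 along the path does not hold: along the path N8-H2 and N2-H2 change together.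

What remains is the product end, where we want to see where H2 and the methyl carbon have come to rest: at 98% of the stretch of the path in which the bonds change the electronic energy at B3LYP-D3(BJ)/def2-SVP in the gas phase is 17.7 kcal/mol above the minimum at the reactant end of the path, with N8-H2 at 1.05 Å (bond order 0.81), C5-N1 at 1.47 Å (1.01), N2-H2 at 1.75 Å (0.11), C6-C5 at 2.63 Å (0.01). Concerning the shape of the whole run, the blind forecast that the path would run in two stages does not hold: the path runs in one stage.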